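`C[C:4]([CH3:5])=[C:9](C)[CH-:6][N+:10]#[C:3]c1cccc(Cl)c1`

What is the barrier of the step below, and which numbers can stand for it?

The bond H5-C3 has to form and the bond H5-C5 has to break in `C[C:4]([CH3:5])=[C:9](C)[CH-:6][N+:10]#[C:3]c1cccc(Cl)c1>>C[C:4](=[CH2:5])/[C:9](C)=[CH:6]\[N:10]=[CH:3]\c1cccc(Cl)c1`. As drawn, from left to right, this step is a [1,6] shift of hydrogen from a methyl group, cis to the dipole on the far carbon of the vinyl group, to the nitrile carbon of a C-vinyl nitrile ylide, giving a 2-azatriene. H5 leaves C5, a carbon of a methyl group on C4, and arrives at C3, which carries the chlorophenyl ring. C5-C4 rises to a double bond, C9-C6 rises to a double bond, C4-C9 drops to a single bond, and C3-N10 drops from a triple to a double bond. The formal negative charge on C6 and the formal positive charge on N10 of the reactant are both absent from the product as drawn. Three questions stand open. How high is the saddle point? Does its height stay put when one kind of energy gives way to the next? From which minimum does the count start, and where does the step end?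

For the energies, unless something else is named, an energy here is an electronic energy at ωB97M-V/def2-TZVP on geometries from B3LYP-D3(BJ)/def2-SVP in the gas phase and a barrier is counted from the reactant at its lowest located minimum. On that count, the step has a 14.6 kcal/mol barrier at ωB97M-V/def2-TZVP//B3LYP-D3(BJ)/def2-SVP in the gas phase, in electronic energy, above the reactant at its lowest located minimum.

A molecule keeps vibrating even in its lowest state, and a saddle point has its own value of that residual vibrational energy. Adding that term, the step has a 12.3 kcal/mol barrier at ωB97M-V/def2-TZVP//B3LYP-D3(BJ)/def2-SVP in the gas phase, in electronic energy with zero-point energy, above the reactant at its lowest located minimum. Going from electronic energy to electronic energy with zero-point energy at B3LYP-D3(BJ)/def2-SVP in the gas phase lowers the barrier, counted from the reactant at its lowest located minimum, by 2.3 kcal/mol. Enthalpy is next, and the step there shows an 11.4 kcal/mol barrier at ωB97M-V/def2-TZVP//B3LYP-D3(BJ)/def2-SVP in the gas phase, in enthalpy, above the reactant at its lowest located minimum. Going from electronic energy to enthalpy at B3LYP-D3(BJ)/def2-SVP in the gas phase lowers the barrier, counted from the reactant at its lowest located minimum, by 3.2 kcal/mol. Free energy comes next, with a 14.9 kcal/mol barrier at ωB97M-V/def2-TZVP//B3LYP-D3(BJ)/def2-SVP in the gas phase, in free energy (harmonic, 1 atm), above the reactant at its lowest located minimum. Going from electronic energy to free energy (harmonic, 1 atm) at B3LYP-D3(BJ)/def2-SVP in the gas phase moves the barrier, counted from the reactant at its lowest located minimum, by 0.3 kcal/mol: the two values count as about the same. The treatment of low modes then gives a 13.9 kcal/mol barrier at ωB97M-V/def2-TZVP//B3LYP-D3(BJ)/def2-SVP in the gas phase, in free energy (low modes after Grimme, 1 atm), above the reactant at its lowest located minimum. Going from electronic energy to free energy (low modes after Grimme, 1 atm) at B3LYP-D3(BJ)/def2-SVP in the gas phase moves the barrier, counted from the reactant at its lowest located minimum, by 0.7 kcal/mol: the two values count as about the same. The standard state remains as the last term. Changing it gives a 14.9 kcal/mol barrier at ωB97M-V/def2-TZVP//B3LYP-D3(BJ)/def2-SVP in the gas phase, in free energy (harmonic, 1 M), above the reactant at its lowest located minimum. The low-mode counterpart is a 13.9 kcal/mol barrier at ωB97M-V/def2-TZVP//B3LYP-D3(BJ)/def2-SVP in the gas phase, in free energy (low modes after Grimme, 1 M), above the reactant at its lowest located minimum.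

The count can also start elsewhere. The path through the saddle point ends on the reactant side in a minimum of its own, and from that minimum the step has a 13.2 kcal/mol barrier at ωB97M-V/def2-TZVP//B3LYP-D3(BJ)/def2-SVP in the gas phase, in electronic energy, above the minimum at the reactant end of the path.

Where does the step lead? The path closes at `[CH2:5]=[C:4](C)/[C:9](C)=[CH:6]\[N:10]=[CH:3]\c1cccc(Cl)c1`, with the former H5 now on C3. The step has a -27.0 kcal/mol reaction energy at ωB97M-V/def2-TZVP//B3LYP-D3(BJ)/def2-SVP in the gas phase, in electronic energy, between the minima at the two ends of the path. The path shows a -22.1 kcal/mol reaction energy at B3LYP-D3(BJ)/def2-SVP in the gas phase, in electronic energy, between the minima at the two ends of the path.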